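Start with what sits on the reacting atoms in `C[N:6](C#N)[O:7][CH3:5]>>C[N+:6](C#N)([O-:7])[CH3:5]`. Sorted by what happens to the bonds, this step stands with steps that start from one molecule, from two public data sets, recomputed at one level, in which likewise a carbon-nitrogen bond forms and a carbon-oxygen bond breaks. In the steps of one class the same bonds change and the same ones share an atom; the members have at most 10 non-hydrogen atoms.

What do you see at the nitrogen N6? It has three neighbours: an unlabelled methyl group, a cyano group bound through its carbon, and the oxygen O7. The cyano group has a triple bond between its carbon and its terminal nitrogen. And at O7? It has two neighbours, N6 and the methyl carbon C5, and C5 bears three hydrogens. You are looking at one neutral molecule with six non-hydrogen atoms, a cyanamide with a methoxy group on its amine nitrogen. Neither N6 nor O7 carries a formal charge as drawn.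

Which bonds change? Find C5 in the product, and you see it standing on N6. C5-O7 breaks, and C5-N6 forms as the new bond. Which atom do the two bonds share? They share C5, the methyl carbon, and no second molecule takes part. What is new in the product? N6 now bears four neighbours, two methyl groups among them, and a formal positive charge, while O7 has N6 as its single neighbour and bears a formal negative charge.

B3LYP-D3(BJ)/def2-SVP for energies, geometries and harmonic frequencies alike, an ideal gas at 298.15 K and 1 atm; in this class one molecule passes through the saddle point, and barriers count from the minimum at the reactant end of the path. Zero-point energy, thermal enthalpy and entropy all change on the way up; the first two changes, and minus the temperature times the third, make the electronic barrier a free energy of activation. In free energy the barrier of this step reads 78.6 kcal/mol, in electronic energy 80.1 kcal/mol: they differ by the correction, -1.5 kcal/mol. -1.6 kcal/mol is the median correction over 111 of the class's steps, and -2.4 kcal/mol to -0.5 kcal/mol holds four in five of them; the step told here lies inside that range. A margin of 1.1 kcal/mol around the electronic barrier less 1.6 kcal/mol took in at least four in five of these steps: keep it for a further step. Tried on this step: 80.1 kcal/mol with 1.6 kcal/mol taken off comes to 78.5 kcal/mol; the calculation gives 78.6 kcal/mol: 0.1 kcal/mol off, inside the margin.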